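`CC[S@:2]([CH2:3][CH3:9])=[N:6]S(=O)(=O)C(F)(F)F`

Start with sulfur S2: it carries two ethyl groups and a double bond to nitrogen N6, and N6 in turn carries a trifluoromethanesulfonyl group. In one of the ethyl groups, C3 is the methylene on S2 and C9 is the methyl end, with H9 among its hydrogens. Here is the step as drawn: `CC[S@:2]([CH2:3][CH3:9])=[N:6]S(=O)(=O)C(F)(F)F>>[CH2:9]=[CH2:3].CC[S:2][NH:6]S(=O)(=O)C(F)(F)F`. As drawn, from left to right, this step is a syn elimination of a sulfilimine over five centres, the nitrogen taking the beta hydrogen, giving an alkene and a sulfenamide. What has to change? H9-N6 forms, H9-C9 breaks, C3-S2 breaks, S2-N6 drops to a single bond, and C9-C3 rises to a double bond.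

So how high should the climb be? The forecaster reasoned that the basicity of N6 would be the key variable. It argued that the trifluoromethanesulfonyl group would pull electron density away from N6. That should make N6 a weaker proton acceptor. The forecaster concluded that the barrier would climb relative to an unsubstituted sulfilimine. In the forecaster's view, C9 would give the developing double bond no extra stabilization.

And the end point? The forecaster reasoned that a carbon-sulfur bond and a carbon-hydrogen bond would be traded for a carbon-carbon pi bond and a nitrogen-hydrogen bond. It expected the step to be uphill in electronic energy, and it thought the new nitrogen-hydrogen bond would help without making the step exothermic.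

Now you need numbers. Keep one convention in mind: unless the sentence names something else, read every energy as electronic energy at ωB97M-V/def2-TZVP on geometries from B3LYP-D3(BJ)/def2-SVP in the gas phase and every barrier as measured from the reactant at its lowest located minimum. How high is the climb? The calculation gives a 36.5 kcal/mol barrier at ωB97M-V/def2-TZVP//B3LYP-D3(BJ)/def2-SVP in the gas phase, in electronic energy, above the reactant at its lowest located minimum. On the height of that climb, the blind forecast of 32.0 kcal/mol for the barrier in electronic energy above the reactant at its lowest located minimum at ωB97M-V/def2-TZVP//B3LYP-D3(BJ)/def2-SVP in the gas phase came out 4.5 kcal/mol too low.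

But which energy do you mean when you say barrier? With zero-point energy you have a 32.7 kcal/mol barrier at ωB97M-V/def2-TZVP//B3LYP-D3(BJ)/def2-SVP in the gas phase, in electronic energy with zero-point energy, above the reactant at its lowest located minimum. The enthalpy of activation is the enthalpy difference between the transition state and the reactant, the heat the molecule must take up at constant pressure to reach the saddle point. Enthalpy brings you to a 32.5 kcal/mol barrier at ωB97M-V/def2-TZVP//B3LYP-D3(BJ)/def2-SVP in the gas phase, in enthalpy, above the reactant at its lowest located minimum. Free energy gives a 33.0 kcal/mol barrier at ωB97M-V/def2-TZVP//B3LYP-D3(BJ)/def2-SVP in the gas phase, in free energy (harmonic, 1 atm), above the reactant at its lowest located minimum. Treat the low modes after Grimme and you read a 32.9 kcal/mol barrier at ωB97M-V/def2-TZVP//B3LYP-D3(BJ)/def2-SVP in the gas phase, in free energy (low modes after Grimme, 1 atm), above the reactant at its lowest located minimum. The standard state comes next, and you arrive at a 32.9 kcal/mol barrier at ωB97M-V/def2-TZVP//B3LYP-D3(BJ)/def2-SVP in the gas phase, in free energy (low modes after Grimme, 1 M), above the reactant at its lowest located minimum.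

Back to electronic energy, then, and to another question. Where does the count start? The path can serve as its own starting point, and you then read a 36.2 kcal/mol barrier at ωB97M-V/def2-TZVP//B3LYP-D3(BJ)/def2-SVP in the gas phase, in electronic energy, above the minimum at the reactant end of the path.

Where does the step lead? It ends with a reaction energy of 5.9 kcal/mol at ωB97M-V/def2-TZVP//B3LYP-D3(BJ)/def2-SVP in the gas phase, in electronic energy, between the minima at the two ends of the path. You also find a reaction energy of -2.4 kcal/mol at B3LYP-D3(BJ)/def2-SVP in the gas phase, in electronic energy, between the minima at the two ends of the path. Finally you have a reaction energy of 11.0 kcal/mol at ωB97M-V/def2-TZVP//B3LYP-D3(BJ)/def2-SVP in the gas phase, in electronic energy, between the separate, relaxed molecules of the two sides. The blind forecast of 8.0 kcal/mol for the reaction energy in electronic energy between the separate, relaxed molecules of the two sides at ωB97M-V/def2-TZVP//B3LYP-D3(BJ)/def2-SVP in the gas phase came out 3.0 kcal/mol too low.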